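Let us begin with what the forecaster had in front of it and what it lacked. It had the structures, the bonds that change, the level and the medium. Every number of the calculation stayed hidden from it. Here is what it looked at: `O=C[C:2]1=[C:1](c2ccccc2)[O:8][C:6](=[O:10])[C:7]1=[O:3]>>O=C[C:2]([C:1](c1ccccc1)=[O:8])=[C:7]=[O:3].[C-:6]#[O+:10]`. As drawn, from left to right, this step is a loss of carbon monoxide from a furan-2,3-dione to an alpha-oxoketene.

Read the left side with me. The ring has five members. Going round it you pass C1, C2, C7, C6 and O8. C1 carries the phenyl group and C2 carries the formyl group, and these two ring carbons share a double bond as drawn. C7 and C6 are neighbouring carbonyl carbons, with O3 on C7 and O10 on C6. Which bonds break? Two of them, O8-C6 and C6-C7, and both end at C6. That carbon leaves with O10 as carbon monoxide. What stays behind? On the right you see C7 between C2 and O3 as the ketene carbon, and O8 is now a ketone oxygen on C1. In the drawing C2-C1 drops to a single bond, while O8-C1 and C7-C2 each rise to a double bond and C6-O10 rises to a triple bond.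

What would somebody make of this with no computer at hand? The forecaster reasoned that a bond between two carbonyl carbons should be intrinsically weak. It expected C6-C7 to be stretched considerably further at the transition state than O8-C6. The forecaster argued that O8-C6 would keep partial ester-like character for a long stretch of the path. And the height of the barrier? The forecaster reasoned that the phenyl and formyl groups would extend conjugation and lower the barrier somewhat. It inferred its figure from a ring that should open only on heating. And the look of the transition state? The forecaster pictured the carbon-oxygen coordinate on the reactant side and the carbon-carbon coordinate further along. It concluded that the transition state should be central overall.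

Now to the calculation, and to the two breaking bonds. They start from O8-C6 at 1.39 Å at the reactant end of the path and C6-C7 at 1.54 Å. Now the stretched ring. The calculation places O8-C6 at 2.12 Å at the transition state. The forecast of 1.62 Å for O8-C6 came out 0.50 Å too short. Turn to the other bond, where the optimised structure has C6-C7 at 2.10 Å. The forecast of 2.10 Å for C6-C7 came out exactly right, which counts as a hit.

How high is the climb? Energies need their ground rules, and here they are: barriers are counted from the reactant at its lowest located minimum; unless something else is named they are given in electronic energy, in the gas phase, at ωB97M-V/def2-TZVP//B3LYP-D3(BJ)/def2-SVP. Between the two sides of the arrow stands a reaction energy in electronic energy between the separate, relaxed molecules of the two sides at ωB97M-V/def2-TZVP//B3LYP-D3(BJ)/def2-SVP in the gas phase that comes to 12.0 kcal/mol. For the step itself the calculation gives a 28.8 kcal/mol barrier in electronic energy above the reactant at its lowest located minimum at ωB97M-V/def2-TZVP//B3LYP-D3(BJ)/def2-SVP in the gas phase. The blind forecast of 32.0 kcal/mol for the barrier in electronic energy above the reactant at its lowest located minimum at ωB97M-V/def2-TZVP//B3LYP-D3(BJ)/def2-SVP in the gas phase came out 3.2 kcal/mol too high.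

What is the motion at the saddle? You need one more convention before you look: bond orders are Wiberg bond orders in the IAO basis and charges are IAO charges, at B3LYP-D3(BJ)/def2-SVP. The computed saddle has a single imaginary frequency of 206i cm-1. Of the stretching of the two breaking bonds in the imaginary mode, C6-C7 makes up 63%.

Next, what is left of each bond? The breaking pair shows an O8-C6 bond order of 0.21 at the transition state and a C6-C7 bond order of 0.34. Around the remaining atoms you find an O8-C1 bond order of 1.63, a C7-C2 bond order of 1.39 and a C2-C1 bond order of 1.09. On the oxygen ends the computed values are a C7-O3 bond order of 1.98 and a C6-O10 bond order of 2.42.

And the charges at the two ends of the first breaking bond? The oxygen goes from -0.30 e on O8 at the reactant end of the path to -0.40 e on O8 at the transition state. The carbon goes from 0.47 e on C6 at the reactant end of the path to 0.27 e on C6 at the transition state.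

How far has each bond come? O8-C6 stands at 78% of its change in bond order, and C6-C7 stands at 61% of its change in bond order. O8-C6 is further along than C6-C7 at the transition state, and along the path O8-C6 changes before C6-C7. The forecaster's guess that C6-C7 would be more stretched and further along than O8-C6 does not hold. The path runs in one stage. On average the two breaking bonds stand at 70% of their change in bond order at the transition state. The blind forecast that the transition state would be central does not hold: the transition state is late.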